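Student: Which bonds have to be made and broken in `N#C[C@H:2]1[C:9](=O)[CH:7]=[C:4]1c1ccccn1>>N#C/[CH:2]=[C:4](\c1ccccn1)[CH:7]=[C:9]=O`?

Tutor: C9-C2 has to break, and no two atoms that stand apart on the left get a new bond on the right. The step drawn here, read from left to right, is an electrocyclic ring opening of a cyclobutenone to a vinylketene. On the left stands a four-membered ring of C2, C9, C7 and C4. C9 is the carbonyl carbon of that ring. C7 carries one hydrogen and is double-bonded to C4, and C4 carries a pyridine ring, joined through the carbon next to the pyridine nitrogen. C2 is a stereocentre: it carries the cyano group and one hydrogen, and it is bonded to both C4 and C9. On the right stands an open chain that runs from C2 through C4 and C7 to C9. C4-C2 rises to a double bond, C7-C4 drops to a single bond, and C9-C7 rises to a double bond. C9, bonded to C7 and the oxygen alone, is the central carbon of the ketene unit at the end of the chain. C2 is a stereocentre no longer. The new double bond is drawn with a fixed geometry: the cyano group on C2 and the pyridine ring on C4 stand on the same side of it.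

Both levels are run on one set of geometries, from B3LYP-D3(BJ)/def2-SVP; the comparison is of electronic energies in the gas phase; a reaction energy is the difference between the minima at the two ends of the path. The reaction energy of this step is -4.9 kcal/mol at M06-2X/def2-TZVP, -2.3 kcal/mol at ωB97M-V/def2-TZVP, a shift of +2.6 kcal/mol. Within the class, over 127 counted steps, the same change of level shifts the reaction energy by +2.6 kcal/mol in the median, by +2.1 kcal/mol to +3.4 kcal/mol in eight of ten; among those counted, this step lies inside that span. On a further step of the class, the class's rule gives that step's reaction energy at ωB97M-V/def2-TZVP as the one at M06-2X/def2-TZVP plus 2.6 kcal/mol, allowing 0.8 kcal/mol, as far as that span reaches from the median; the margin tells how well the one level can stand in for the other in this class, not how accurate either is. On this step -4.9 kcal/mol plus 2.6 kcal/mol gives -2.3 kcal/mol, which is the value computed at ωB97M-V/def2-TZVP to the tenth.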